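`[H]/N=[CH:2]\[CH2:6]O.[O-:1][NH+:9]=[CH2:3]>>[H]/N=[CH:2]\[O:1][NH:9][CH2:3][CH2:6]O`

Three bonds form or break as drawn: C6-C3 forms, C2-O1 forms, C6-C2 breaks. One partner is a small imine that carries a hydroxymethyl group on its imine carbon. The other is a nitrone with a terminal methylene group and a formally negative oxygen. In the product the three-atom chain of the nitrone stands between the imine carbon and the hydroxymethyl carbon. In the calculation, where the path begins, the two partners lie side by side in one complex.

Bond by bond, the Wiberg order (IAO basis, at B3LYP-D3(BJ)/def2-SVP) at the reactant end of the path, then at the transition state, then at the product end: C6-C3 0.00, 0.25, 0.98; C2-O1 0.00, 0.66, 1.03; C6-C2 0.99, 0.52, 0.00; C3-N9 1.63, 1.46, 1.01; N9-O1 1.29, 1.08, 0.93.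

C2-O1 joins the imine carbon to the nitrone oxygen, and C6-C3 joins the hydroxymethyl carbon to the nitrone methylene; at the transition state C2-O1, which forms, has gone through 64% of its change in bond order, the most among the bonds that form or break, and C6-C3, which forms, through 26%, the least. C6-C2 is the carbon-carbon single bond of the imine partner, between the imine carbon and the carbon that bears the hydroxyl group. C6-C2 makes up 50% of the stretching of the three forming and breaking bonds in the transition state's imaginary mode (637i cm-1): the largest share.

In e, and once more in the order reactant end of the path, transition state, product end, the labelled atoms bear these IAO charges, at B3LYP-D3(BJ)/def2-SVP: N9 0.16, 0.02, -0.23; C3 -0.23, -0.16, -0.15; C6 -0.07, -0.17, -0.04; C2 0.03, 0.13, 0.23; O1 -0.47, -0.33, -0.31.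

N9 is the nitrone nitrogen, drawn with a formal positive charge and one hydrogen, between the methylene carbon and the oxygen; among the labelled atoms N9 has become more negative by 0.14 e on the way to the transition state, more than any other. O1 is its neighbour, the oxygen drawn with the formal negative charge, which ends up as the bridge to the imine carbon; the largest shift toward positive charge among the labelled atoms on the way to the transition state is O1's: 0.14 e. Reactant end of the path, transition state, product end: in that order, the sum of the Wiberg orders of the changing bonds that end at one atom: N9 (C3-N9 and N9-O1): 2.92, 2.54, 1.94, the transition state's neither the lowest nor the highest of the three by as much as 0.10; O1 (C2-O1 and N9-O1): 1.29, 1.74, 1.96, the transition state's neither the lowest nor the highest of the three by as much as 0.10.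

For the insertion of the nitrone chain into the carbon-carbon bond of the imine, through a ring of five reacting atoms, the computed result is a barrier of 67.7 kcal/mol in electronic energy above the separated molecules at ωB97M-V/def2-TZVP//B3LYP-D3(BJ)/def2-SVP in the gas phase.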